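`C[C@:9]1(C(F)(F)F)[CH:4]=[CH:1][C:5]1=O`

The bonds in play are C5-C9, C5-C1, C4-C9 and C1-C4, in `C[C@:9]1(C(F)(F)F)[CH:4]=[CH:1][C:5]1=O>>C/[C:9](C(F)(F)F)=[CH:4]\[CH:1]=[C:5]=O`. C5-C9 breaks. C5-C1 gains double-bond character. C4-C9 rises to a double bond, and C1-C4 drops to a single bond. No new bond appears between atoms that were apart, and the drawn change opens the four-membered ring into a chain. C9 keeps its methyl group and its trifluoromethyl group. The oxygen stays on C5, which ends up with two double bonds, one to C1 and one to oxygen.

As drawn, from left to right, this step is an electrocyclic ring opening of a cyclobutenone to a vinylketene.

Note to self: "the barrier" of one saddle point can be quoted as several numbers, all correct, so always write down which one is meant. How high is the climb from this ring to the saddle point? From which starting point is that height counted? What happens to the number when the energy method changes, and what happens when a continuum medium surrounds the molecule? And where does the path end relative to its start?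

Home convention for these notes: the level here is ωB97M-V/def2-TZVP//B3LYP-D3(BJ)/def2-SVP in the gas phase and the kind of energy electronic energy, save where another is named; a barrier is measured from the reactant at its lowest located minimum. On that footing, the climb comes out as a barrier in electronic energy above the reactant at its lowest located minimum at ωB97M-V/def2-TZVP//B3LYP-D3(BJ)/def2-SVP in the gas phase that comes to 30.1 kcal/mol.

Now the starting point. The path has a minimum of its own at the reactant end, and the calculation also offers a barrier in electronic energy above the minimum at the reactant end of the path at ωB97M-V/def2-TZVP//B3LYP-D3(BJ)/def2-SVP in the gas phase that comes to 30.1 kcal/mol.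

Next, swap the energy method. Across the functionals, with the saddle point and the minima on both sides kept as optimised at B3LYP-D3(BJ)/def2-SVP, the barrier in electronic energy above the reactant at its lowest located minimum in the gas phase comes to 26.9 kcal/mol at B3LYP-D3(BJ)/def2-SVP, 27.0 kcal/mol at B3LYP/6-31G(d), 29.7 kcal/mol at M06-2X/6-311+G(d,p), 30.8 kcal/mol at ωB97X-D/6-311+G(d,p) and 30.1 kcal/mol at ωB97M-V/def2-TZVP. Each one can also be set against the level that produced the geometries. Taking them one at a time, with B3LYP-D3(BJ)/def2-SVP as the reference, B3LYP/6-31G(d)//B3LYP-D3(BJ)/def2-SVP moves the barrier, counted from the reactant at its lowest located minimum, by no more than 0.1 kcal/mol, which counts as about the same, in electronic energy in the gas phase. For the next one, with B3LYP-D3(BJ)/def2-SVP as the reference, M06-2X/6-311+G(d,p)//B3LYP-D3(BJ)/def2-SVP gives a barrier, counted from the reactant at its lowest located minimum, that is 2.8 kcal/mol higher, in electronic energy in the gas phase. On the same footing, with B3LYP-D3(BJ)/def2-SVP as the reference, ωB97X-D/6-311+G(d,p)//B3LYP-D3(BJ)/def2-SVP gives a barrier, counted from the reactant at its lowest located minimum, that is 3.9 kcal/mol higher, in electronic energy in the gas phase.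

Continuum media come last, two models for each of two media. In the first model pair, the barrier, counted from the reactant at its lowest located minimum, rises by 1.1 kcal/mol on the way from the gas phase into a conductor-like polarizable continuum model of acetonitrile, at B3LYP-D3(BJ)/def2-SVP, in electronic energy. Its partner has it that the barrier, counted from the reactant at its lowest located minimum, rises by 1.3 kcal/mol on the way from the gas phase into the SMD (solvation model based on density) continuum model of acetonitrile, at B3LYP-D3(BJ)/def2-SVP, in electronic energy. Turning to the other medium, the barrier, counted from the reactant at its lowest located minimum, moves by 0.6 kcal/mol, which counts as about the same, on the way from the gas phase into a conductor-like polarizable continuum model of toluene, at B3LYP-D3(BJ)/def2-SVP, in electronic energy. With the second model, the barrier, counted from the reactant at its lowest located minimum, moves by 0.8 kcal/mol, which counts as about the same, on the way from the gas phase into the SMD (solvation model based on density) continuum model of toluene, at B3LYP-D3(BJ)/def2-SVP, in electronic energy.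

Last question, the end of the path. The step has a reaction energy in electronic energy between the minima at the two ends of the path at B3LYP-D3(BJ)/def2-SVP in the gas phase that comes to -6.8 kcal/mol. The ring opening has a reaction energy in electronic energy between the minima at the two ends of the path at ωB97M-V/def2-TZVP//B3LYP-D3(BJ)/def2-SVP in the gas phase that comes to -3.7 kcal/mol.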